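The forecaster thought of charge on seeing this drawing: `[N:7]1([C@@H](Nc2nnc(C)c(-c3ccccc3)c2)CCC1)CC.C[CH2:5][Br:4]>>N([C@@H]1[N+:7](CC)(CCC1)[CH2:5]C)c1cc(c(C)nn1)-c1ccccc1.[Br-:4]`. The drawing shows a substitution of halide by a tertiary amine. What has to be known to judge the height of this step? The forecaster reasoned that two neutral partners would become an ion pair. It argued that nothing would stabilise the separating charges at the transition state. The forecaster expected much of that separation to be present there, which should cost energy.

What about the nitrogen? The forecaster reasoned that the ethyl group on N7 and the large substituent on the next ring carbon should raise the barrier. It thought that the same substituent should also lower the nucleophilicity of N7 slightly. And the carbon under attack? The forecaster argued that the methyl group on C5 should make rear attack harder. What could offset this? The forecaster reasoned that the heteroaryl system might give some relief by stabilising the growing dipole. The forecaster expected C5-Br4 to be strongly stretched at the saddle point. It reasoned that the groups around N7 should keep the forming nitrogen-carbon bond from becoming very short.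

What kind of calculation is to answer all this? The energies and structures were produced by OrbMol v2 (a neural network potential). Gas-phase electronic energy is meant, counted from the partners' complex, if nothing else is said.

How high does the barrier lie, then? The computation shows a barrier of 30.7 kcal/mol. The blind guess of 27.0 kcal/mol for the barrier lay 3.7 kcal/mol too low. The path started from one starting conformer.

The look of the saddle point comes next. What angle does the attack make? The computed structure has N7-C5-Br4 at 158° at the saddle point. GFN2-xTB gave charges and Wiberg bond orders. How much of each bond is present there? The computed structure shows an N7-C5 bond order of 0.36 at the transition state alongside a C5-Br4 bond order of 0.50.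

Two lengths remain to be asked about. How long is the bond to bromine? The optimised structures have C5-Br4 of length 1.96 Å at the reactant end and C5-Br4 at 2.57 Å at the transition state. The guess of 2.50 Å for C5-Br4 was 0.07 Å too short. And the bond to nitrogen? Here the structures give N7-C5 measuring 1.51 Å at the path's end and N7-C5 at 1.98 Å in the transition state. The forecast of 2.05 Å for N7-C5 proved 0.07 Å too long. The potential stands in for ωB97M-V/def2-TZVPD.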